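Note to self: one reactant, two products, one step.

Start at the reactant end of the path, with every bond still as drawn: `COc1ccc([C:10]2=[CH:8][C@@:4]3(F)[C:3](=O)[O:2][C@@H:7]2[CH:9]=[CH:6]3)cc1>>O=[C:3]=[O:2].COc1ccc(-[c:10]2[cH:7][cH:9][cH:6][c:4](F)[cH:8]2)cc1`.

The step drawn here, read from left to right, is a retro-Diels-Alder loss of carbon dioxide from the bicyclic adduct of a 2-pyrone and an alkyne.

Take the left side apart. The reactant `COc1ccc([C:10]2=[CH:8][C@:4]3(F)[CH:6]=[CH:9][C@H:7]2[O:2][C:3]3=O)cc1` is a bicycle with bridgeheads C4 and C7. Three two-atom bridges join them: C3 and O2, which make up the lactone link; C8 and C10; and C6 and C9. Each pair of bridges closes a six-membered ring, and the all-carbon ring runs C4, C6, C9, C7, C10, C8. C3 carries the carbonyl oxygen and is tied to C4, while O2 is the ring oxygen and is tied to C7.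

Now what each reacting atom bears. C4 carries a fluorine atom, C3, C6 and C8, with no hydrogen on it. C7 carries a hydrogen, O2, C9 and C10. Next to C7 stands C10, which carries the para-methoxyphenyl group and has no hydrogen. C8 lies between C10 and C4 and has one hydrogen. C6 and C9 have one hydrogen each and no other group.

On the right stand two molecules. `O=[C:3]=[O:2]` is carbon dioxide, built from C3, O2 and the carbonyl oxygen. `COc1ccc(-[c:10]2[cH:7][cH:9][cH:6][c:4](F)[cH:8]2)cc1` is a biaryl: the six carbons of the all-carbon ring now make up a benzene ring, with the fluorine still on C4 and the para-methoxyphenyl group still on C10. C8 stands between those two carbons, so the two groups are meta to each other on the new ring.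

So the bond changes, read from the drawings. C4-C3 breaks and C7-O2 breaks, and the lactone bridge leaves as one piece. C4-C3 is the bond at the carbon with the fluorine, and C7-O2 is the bond at the carbon with the hydrogen. No new connection appears between atoms that were apart in the reactant. O2-C3 rises to a double bond. C4-C6, C4-C8, C9-C7 and C7-C10 gain double-bond character. C6-C9 and C8-C10 are drawn double in the reactant and stand as ring bonds of the benzene ring in the product.

At B3LYP-D3(BJ)/def2-SVP in the gas phase: electronic energies, counted from the minimum at the reactant end of the path; a bond's progress is the share made of its change in Wiberg bond order between the path's two ends. This step's barrier is 14.0 kcal/mol and its reaction energy -56.5 kcal/mol. The saddle point in numbers: C4-C3 1.77 Å (bond order 0.60) and C7-O2 1.90 Å (bond order 0.47). 39%: so far, on the mean, the two breaking bonds have come at the saddle point; over 372 steps of the class, computed alike, the median is 39%, and the middle eight tenths run from 36% to 41%: this step lies inside that span. Up to a reaction energy of -53.4 kcal/mol, their median, these steps make up the more downhill half, with saddle points at a median of 39%; the other half at 39%: within a point of each other: in this class the two halves do not part; this step is of the more downhill half. Its class beside two others computed alike, in the order of their median reaction energies; each gives that median and the median of how far the bonds have come at the saddle points: this step's own class, 372 steps: -53.4 kcal/mol, 39%; 66 steps of the kind a 1,3-dipolar cycloaddition of a nitrile sulfide to a carbonyl group: -23.5 kcal/mol, 32%; 106 steps of the kind a cheletropic loss of sulfur dioxide from a 2,7-dihydrothiepine 1,1-dioxide to a hexa-1,3,5-triene whose middle double bond is cis along the chain: +12.3 kcal/mol, 64%. Over the steps of this step's class the bond in C4-C3's place is the further along at the saddle point in 0 of every 100, the one in C7-O2's place in 83; in 17 the two are level or no call can be made; in this step C7-O2 is the further along. A next step of this step's class has 3 points to allow for around the class's median: eight of ten or more of its steps keep within that. At the more reliable ωB97M-V/def2-TZVP the median reaction energy for the 1,3-dipolar cycloaddition of a nitrile sulfide to a carbonyl group would be about -36 kcal/mol in place of -23.5 kcal/mol. At ωB97M-V/def2-TZVP the median reaction energy for the cheletropic loss of sulfur dioxide from a 2,7-dihydrothiepine 1,1-dioxide to a hexa-1,3,5-triene whose middle double bond is cis along the chain would be about +22 kcal/mol in place of +12.3 kcal/mol.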